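In `C[C@@H:4](c1ncco1)[OH:6].C/[CH:1]=[N:5]/C>>C[C:4](c1ncco1)=[O:6].C[CH2:1][NH:5]C`, the bonds to be made are H4-C1 and H6-N5, and the bonds to be broken are H4-C4 and O6-H6. As drawn, from left to right, this step is an uncatalysed transfer of two hydrogens from an alcohol to an imine. On the left stands the alcohol `C[C@H:4]([OH:6])c1ncco1`. Its alcohol carbon, C4, carries a methyl group, the oxygen O6 with its hydrogen H6, the hydrogen H4, and an oxazole ring, joined through the ring carbon that lies between the ring nitrogen and the ring oxygen. As drawn, C4 is a stereocentre. The partner is the imine `C/[CH:1]=[N:5]/C`, in which C1 carries a methyl group and one hydrogen and is double-bonded to N5, and N5 carries a methyl group. On the right stand the ketone `C[C:4](=[O:6])c1ncco1` and the amine `C[CH2:1][NH:5]C`. H4 leaves C4 and passes to C1, while H6 leaves O6 and passes to N5. In the ketone, C4-O6 rises to a double bond, and C4 has three neighbours and is no longer a stereocentre. In the amine, C1-N5 drops to a single bond. C1 there holds two hydrogens beside its methyl group, and N5 holds the former H6 beside its methyl group and C1. The comparison is of electronic energies in the gas phase; by reaction energy is meant the difference between the separate, relaxed molecules of the two sides; the two levels differ in how the energy is computed, not in the structures: the geometries are those of B3LYP-D3(BJ)/def2-SVP. At B3LYP-D3(BJ)/def2-SVP this step's reaction energy is -7.1 kcal/mol; at B3LYP-D3(BJ)/def2-TZVP it is -5.8 kcal/mol: the reaction energy shifts by +1.3 kcal/mol. Among the 168 steps counted for this class, the median shift is +2.1 kcal/mol and eight of ten fall between +1.2 kcal/mol and +3.2 kcal/mol; this step is among those counted and lies inside that span. Given a further step of the class, the class's rule gives that step's reaction energy at B3LYP-D3(BJ)/def2-TZVP as the one at B3LYP-D3(BJ)/def2-SVP plus 2.1 kcal/mol, with a margin of 1.1 kcal/mol (how far that span reaches from its median); the margin is on the shift between the two levels alone, not on how accurate either level is. This step by the rule: -7.1 kcal/mol plus 2.1 kcal/mol comes to -5.0 kcal/mol; the value computed at B3LYP-D3(BJ)/def2-TZVP is -5.8 kcal/mol; the difference, 0.8 kcal/mol, is inside the margin.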